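`C[N:3]([CH2:4][CH:7]=[CH2:8])[C:9](C(F)(F)F)=[CH2:1]>>C/[N:3]=[C:9](/C(F)(F)F)[CH2:1][CH2:8][CH:7]=[CH2:4]`

`COC(OC)[C:9]([N:3](C)[CH2:4][CH:7]=[CH2:8])=[CH2:1]>>COC(OC)/[C:9](=[N:3]/C)[CH2:1][CH2:8][CH:7]=[CH2:4]`

The pair shown is made of two reactions of a single class: each time, from left to right as drawn, a Claisen-type [3,3]-sigmatropic rearrangement of an allyl vinyl or allyl aryl ether, sulfide or amine.

One group is swapped between the two structures: the trifluoromethyl member has a trifluoromethyl group where the dimethoxymethyl member has a dimethoxymethyl group. Left-hand side, both members: a tertiary amine. N3 carries a methyl group, an allyl chain running C4, C7, C8 with its double bond at C7-C8, and C9, which has a double bond to the methylene end C1. Right-hand side, both members: an open-chain imine, with N3 double-bonded to C9 and a carbon chain leaving C9 through C1, then C8, C7 and C4. C4 is now the methylene end of that chain, and C1 is a chain carbon bonded to C8 and C9. New on the right: C1-C8 forms. Gone from the left: N3-C4 breaks. C9-N3 rises to a double bond; C4-C7 rises to a double bond. C1-C9 drops to a single bond; C7-C8 drops to a single bond. For both members these changes are the same. The swapped group sits directly on C9 on each side, and C9 is an atom whose bonds change.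

Structures are not part of the comparison: reactants and products are those of B3LYP-D3(BJ)/def2-SVP, and so are the harmonic frequencies; lower means further towards the negative; at 1.0 kcal/mol or less apart, two reaction energies are too close to call; either member's reaction energy is a difference between the reactant and the product, each at its lowest located minimum: right-hand side less left-hand side; the level B3LYP-D3(BJ)/def2-SVP and the gas phase are common to the four reaction energies; each free energy is that of ideal gases at 1 atm and 298.15 K.

In electronic energy, -5.4 kcal/mol is computed as the reaction energy of the trifluoromethyl member, -6.4 kcal/mol as that of the dimethoxymethyl member: too close to call, the difference being 1.0 kcal/mol.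

The trifluoromethyl member has a reaction energy of -6.7 kcal/mol in free energy, the dimethoxymethyl member one of -8.0 kcal/mol; the two differ by 1.3 kcal/mol, with the dimethoxymethyl member the lower.

The dimethoxymethyl member's reaction energy less the trifluoromethyl member's equals the energy of an exchange on paper, in which the dimethoxymethyl member's reaction runs forwards and the trifluoromethyl member's backwards.

The shifts from electronic energy to free energy are -1.3 kcal/mol (the trifluoromethyl member) and -1.6 kcal/mol (the dimethoxymethyl member); with its sign, the difference is -1.0 kcal/mol before and -1.3 kcal/mol after the change, 0.3 kcal/mol apart.

The count for this class covers 1,477 pairs built from 1,515 reactions: one reaction energy shifts by 0.7 kcal/mol and a pair's difference by 0.6 kcal/mol (median sizes); in eight pairs out of ten the difference changes by 1.2 kcal/mol at most; a lower member can be named in electronic energy in 1,083 pairs: in free energy the same member is lower in 939, the other in none, and the call is too close in 144; the pairs counted for the class include this pair.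

For a pair of the class that was not counted, the difference in free energy can be put equal to the one in electronic energy, a rule that is off by 1.2 kcal/mol or less eight times out of ten; in 939 of the 1,083 ranked pairs the lower member stays the same; single reaction energies are shifted more, but less than twice as much: 0.7 kcal/mol against 0.6 kcal/mol in the median; what is measured is the change of the kind of energy, not the error of the harmonic treatment.

Carried over unchanged, this pair's difference would be off by 0.3 kcal/mol, within the 1.2 kcal/mol allowed; no ranking can be given in electronic energy; in free energy the dimethoxymethyl member is the lower.

How often such an estimate holds was counted on some computed cases of the class; for further cases it may hold less often.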